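Look at which groups sit on the reacting atoms in this reaction: `O=[C:9]1[CH2:7][C@H:4](c2c(F)c(F)c(F)c(F)c2F)[O:1]1>>O=[C:9]=[O:1].Fc1c(F)c(F)c([CH:4]=[CH2:7])c(F)c1F`. The step drawn here, read from left to right, is a loss of carbon dioxide from a beta-lactone ([2+2] cycloreversion to an alkene).

What is the reactant? It is `O=[C:9]1[CH2:7][C@H:4](c2c(F)c(F)c(F)c(F)c2F)[O:1]1`, a ring of four atoms, running O1, C9, C7, C4 and back to O1. And what does each ring atom carry? C9 is a carbonyl carbon: it bears an exocyclic oxygen through a double bond and is joined to the ring oxygen O1 and to C7, so the ring contains an ester group. C7 is a methylene carbon with its two hydrogens and no other substituent. C4 bears one hydrogen and a phenyl ring whose five free positions all carry fluorine, and as drawn it is a stereocentre. O1 has nothing beyond its two ring neighbours, C9 and C4.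

Which bonds change? Two ring bonds break, C7-C9 and C4-O1, and they stand opposite each other in the ring. Each of the other two ring bonds stays in place and changes its order: C7-C4 rises to a double bond, and O1-C9 rises to a double bond. What comes out? One product is `O=[C:9]=[O:1]`, where C9 now bears two doubly bonded oxygens, O1 and the old carbonyl oxygen. The other is `[CH2:7]=[CH:4]c1c(F)c(F)c(F)c(F)c1F`, where C4 and C7 form a new vinyl group on the fluorinated ring, with C4 keeping its hydrogen and C7 its two hydrogens.

The geometries come from B3LYP-D3(BJ)/def2-SVP; the barriers, electronic energies in the gas phase, count from the reactant at its lowest located minimum. Between B3LYP-D3(BJ)/def2-SVP and B3LYP-D3(BJ)/def2-TZVP this step's barrier moves by -3.2 kcal/mol: from 34.1 kcal/mol to 30.9 kcal/mol. Of its class 166 steps are computed alike: for them that move has a median of -3.1 kcal/mol, and eight of ten lie between -3.9 kcal/mol and -2.3 kcal/mol: this step lies inside that span. A next step of this class computed alike: its barrier at B3LYP-D3(BJ)/def2-SVP plus the class's median, give or take 0.8 kcal/mol, is what to expect at B3LYP-D3(BJ)/def2-TZVP: it held in eight of ten or more of these steps. Held against this step: the sum, 31.0 kcal/mol, lies 0.1 kcal/mol from the barrier at B3LYP-D3(BJ)/def2-TZVP, 30.9 kcal/mol: inside the allowance. With the geometries unchanged, a better level, ωB97M-V/def2-TZVP, gives this step a barrier of 41.4 kcal/mol.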